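Two separate molecules make up the reactant side: `[CH2:1]=[O+:2][O-:6].CC(=O)/[CH:5]=[CH:7]/[N:3](C)C>>CC(=O)[C@@H:5]1[O:6][O:2][CH2:1][C@H:7]1[N:3](C)C`. One is a three-atom chain of a methylene carbon, an oxygen drawn with a positive charge and an end oxygen drawn with a negative charge. The other is an alkene with an acetyl group at one end and a dimethylamino group at the other. The new bonds C1-C7 and O6-C5 form and close a five-membered ring with two neighbouring oxygens. To name the two, partner A is `[CH2:1]=[O+:2][O-:6]`, which bears C1, O2 and O6, and partner B is `CC(=O)/[CH:5]=[CH:7]/[N:3](C)C`, which bears N3, C5 and C7. In the calculation at the reactant end of the path the two partners lie side by side in one complex.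

Reactant end of the path, transition state, product end: in that order, the labelled atoms' IAO charges, at B3LYP-D3(BJ)/def2-SVP, in e: C1 0.02, -0.03, -0.07; O2 0.04, -0.01, -0.23; O6 -0.46, -0.37, -0.24; C7 0.02, -0.03, -0.03; C5 -0.31, -0.15, 0.03; N3 -0.10, -0.17, -0.23. C5 is the alkene carbon next to the acetyl group, the one that ends up bonded to O6, and among the labelled atoms C5 has become more positive by 0.16 e on the way to the transition state, more than any other. For the whole molecule that holds the acetyl and dimethylamino groups, partner B as a whole bears a net charge of +0.12 e at the transition state: it has given up that much negative charge to the other partner.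

The Wiberg bond orders (IAO basis, at B3LYP-D3(BJ)/def2-SVP) of the bonds that change, again at the reactant end of the path, the transition state and the product end: C1-C7 0.01, 0.35, 0.95; O6-C5 0.01, 0.24, 0.96; C1-O2 1.52, 1.31, 0.96; C7-C5 1.52, 1.39, 0.96; C7-N3 1.32, 1.15, 1.02. Over the bonds that form or break (C1-C7 and O6-C5), and not over those that only change their order, the synchronicity at the transition state comes to 0.80; at 1 all of them would have gone through the same share of their change in bond order. C1-C7 joins the methylene carbon to the alkene carbon that bears the dimethylamino group. C1-C7 makes up 59% of the stretching of the two forming bonds in the transition state's imaginary mode (316i cm-1): the largest share. Reactant end of the path, transition state, product end: in that order, the sum of the Wiberg orders of the changing bonds that end at one atom: C5 (O6-C5 and C7-C5): 1.53, 1.63, 1.92, the transition state's neither the lowest nor the highest of the three by as much as 0.10.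

For the endo transition state that closes the ring through C1-C7 and O6-C5, with the acetyl carbonyl s-cis to the reacting double bond beside it, the calculation gives a 2.4 kcal/mol barrier in electronic energy above the separated molecules at ωB97M-V/def2-TZVP//B3LYP-D3(BJ)/def2-SVP in the gas phase.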